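`C[N+:2](=[CH2:9])[N-:3]C(=O)C(F)(F)F.Fc1cccc([C:6]#[CH:7])c1>>C[N:2]1[CH2:9][C:6](c2cccc(F)c2)=[CH:7][N:3]1C(=O)C(F)(F)F`

`COC(=O)[N-:3][N+:2](C)=[CH2:9].Fc1cccc([C:6]#[CH:7])c1>>COC(=O)[N:3]1[N:2](C)[CH2:9][C:6](c2cccc(F)c2)=[CH:7]1`

The two reactions shown share their class: either one, taken from left to right as drawn, is a 1,3-dipolar cycloaddition of an azomethine imine to an alkyne.

One group separates the two structures: the trifluoromethyl member has a trifluoromethyl group on the carbonyl carbon where the methoxy member has a methoxy group. The trifluoromethyl member's group is bonded to that carbon through carbon, the methoxy member's through oxygen. On the left-hand side of each reaction stand two molecules. One is the azomethine imine, in which N2 carries a methyl group, a positive formal charge and a double bond to the methylene carbon C9, while N3 carries a negative formal charge and the carbonyl group. The other is the alkyne, whose triple bond C6-C7 has a phenyl ring bearing one fluorine on C6 and a hydrogen on C7. On the right-hand side of each reaction stands one molecule, with a five-membered ring of N2, C9, C6, C7 and N3 and no formal charges. For both members, the right-hand side has two bonds that the left-hand side has not: C9-C6 and N3-C7 form. C9-N2 drops to a single bond, and C6-C7 is drawn as a double bond on the right-hand side. The carbonyl carbon is bonded to N3 and lies outside the ring. The changed group therefore sits further off, one atom away from N3, on both sides of each reaction.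

Right-hand side less left-hand side, taken between the separate, relaxed molecules of the two sides: that is either member's reaction energy; the same structures, those optimised at B3LYP-D3(BJ)/def2-SVP, are used at both levels; gas phase and electronic energy are common to the four reaction energies; reaction energies are ranked with their signs, the more negative being the lower, and not ranked at 1.0 kcal/mol or less apart.

The reaction energies at B3LYP-D3(BJ)/def2-SVP are -62.0 kcal/mol (the trifluoromethyl member) and -66.3 kcal/mol (the methoxy member); the difference comes to 4.3 kcal/mol, and the lower value belongs to the methoxy member.

Taken at ωB97M-V/def2-TZVP, the reaction energy is -58.8 kcal/mol in the trifluoromethyl member's case and -63.9 kcal/mol in the methoxy member's: a difference of 5.1 kcal/mol, and the methoxy member lies lower.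

Run the methoxy member's reaction forwards and the trifluoromethyl member's backwards, on paper: the energy of that exchange is the methoxy member's reaction energy less the trifluoromethyl member's.

Putting ωB97M-V/def2-TZVP in place of B3LYP-D3(BJ)/def2-SVP shifts the trifluoromethyl member's reaction energy by +3.2 kcal/mol and the methoxy member's by +2.4 kcal/mol; the difference between the two changes by 0.8 kcal/mol, from -4.3 kcal/mol to -5.1 kcal/mol.

For 263 counted pairs from 257 reactions of the class, the median sizes are 1.8 kcal/mol for the shift of a reaction energy and 0.5 kcal/mol for the change of a difference; in eight pairs out of ten the change stays at 0.9 kcal/mol or less; for the 197 pairs that can be ranked at B3LYP-D3(BJ)/def2-SVP, the ranking at ωB97M-V/def2-TZVP is the same in 190, reversed in none and too close to call in 7; this pair was itself counted for the class.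

On a further pair from this class, estimate the difference at ωB97M-V/def2-TZVP by the one at B3LYP-D3(BJ)/def2-SVP; eight times out of ten the two lie within 0.9 kcal/mol; in 190 of the 197 ranked pairs the lower member stays the same; a difference changes by 0.5 kcal/mol in the median, a reaction energy on its own shifts by 1.8 kcal/mol: at least twice as much; the accuracy of either level is not what these counts test.

Carried over unchanged, this pair's difference would be off by 0.8 kcal/mol, within the 0.9 kcal/mol allowed; the ranking is the same both times: the methoxy member lies lower at B3LYP-D3(BJ)/def2-SVP and at ωB97M-V/def2-TZVP.

How often such an estimate holds was counted on some computed cases of the class; for further cases it may hold less often.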